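`[H]/N=C/[N+:2](N)([O-:3])[CH:4]=C`

C4-O3 forms and N2-C4 breaks across `[H]/N=C/[N+:2](N)([O-:3])[CH:4]=C>>[H]/N=C/[N:2](N)[O:3][CH:4]=C`. In this step a carbon-oxygen bond forms and a carbon-nitrogen bond breaks; the steps of its class, steps that start from one molecule, taken from a public data set and computed anew, all share this pattern of bonds between the same elements. The sorting looks at the changing bonds and at which of them share an atom, at nothing beyond in the molecule; the members hold up to 10 non-hydrogen atoms. Start with the reactant, `[H]/N=C/[N+:2](N)([O-:3])[CH:4]=C`. Seven non-hydrogen atoms make up this molecule. Its centre is N2, a nitrogen with four substituents and a formal plus charge. Those four are O3, an amino group, an iminomethyl group and C4. O3 is bonded to N2 alone and carries the formal minus charge, which leaves the molecule neutral overall with the two charges on neighbouring atoms. C4 is the inner carbon of a vinyl group: it bears one hydrogen and is double-bonded to a terminal methylene carbon. The iminomethyl group is a carbon with one hydrogen, double-bonded to a nitrogen that also carries one hydrogen. O3 and C4 are both attached to N2, which puts them one atom apart in the drawing. The vinyl group changes its seat, from N2 to the neighbouring O3. In the product, `[H]/N=C/[N:2](N)[O:3][CH:4]=C`, the new bond C4-O3 makes O3 a link between N2 and C4, N2 is a neutral nitrogen with three substituents, and neither atom carries a formal charge. Counted from the minimum at the reactant end of the path: electronic energies, gas phase, geometries from B3LYP-D3(BJ)/def2-SVP throughout. Between M06-2X/def2-TZVP and ωB97M-V/def2-TZVP this step's barrier moves by +0.5 kcal/mol: from 32.9 kcal/mol to 33.4 kcal/mol. Eight of ten of the 145 steps of its class computed alike show a move between -3.2 kcal/mol and +0.1 kcal/mol, with a median of -2.1 kcal/mol: this step lies over the upper end of that span. The class's median move, -2.1 kcal/mol, is smaller than the allowance, so it is the allowance that counts; take the barrier at M06-2X/def2-TZVP of a next step computed alike and add the median of its class; the barrier at ωB97M-V/def2-TZVP should lie within 2.2 kcal/mol of that: it held in eight of ten or more of these steps. Taken as it is, this step's barrier at M06-2X/def2-TZVP misses the one at ωB97M-V/def2-TZVP by 0.5 kcal/mol; with the median added the sum reads 30.8 kcal/mol and misses by 2.6 kcal/mol: outside the allowance; on this step the median added makes the miss larger, not smaller. The 145 steps counted include this step.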